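A: Here is `c1c2ccc[cH:9][c:6]2[c:11](-[c:13]2[cH:7]n[n:2][n:4]2[C@H:8]2[CH2:1][C@@H](O[C@@H]2CO)n2c([nH]c(c(c2)C)=O)=O)[cH:12]c1`, molecule A. From the methyl group on its six-membered ring with carbonyl groups, I walk through a ring nitrogen into the five-membered oxygen ring with its hydroxymethyl group, and on to C8, which carries H8, C1 and N4. N4 belongs to a triazole ring, and C13 of that ring is bonded to C11 of a naphthalene.

The origin of the coordinates and energies is OrbMol v2 (a neural network potential).

B: Mine is `CCOC(=O)C1=C(NC(=C([C@@H:18]1[c:17]1cnc[cH:14][c:20]1-[c:16]1[c:21]2ccccc2cc[cH:15]1)C#N)C)C`, molecule B. From the ethyl ester I step along its dihydropyridine ring, which also carries a cyano group, to the ring carbon bearing H18. That carbon is bonded to C17 of a pyridine ring, and C20 of the same ring is bonded to C16 of a naphthalene.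

A: The step, each time, is a turn around the bond that joins two aromatic rings, by way of the flat form.

B: Alike in both drawings, the axis joins a naphthalene to an aromatic ring containing nitrogen. The difference there is ring size: the triazole is five-membered, the pyridine six-membered.

A: One saddle point was computed per molecule, and more may exist.

B: What sits around the axis in molecule A?

A: Next to the axis of molecule A, C6 belongs to a fused ring, C12 bears a hydrogen, N4 bears a branched alkyl carbon and C7 bears a hydrogen. Going through the plane brings N4 of molecule A past C12 and C7 past C6. The twist of one ring against the other of molecule A moves from about 75° through 4° in the transition state to about 70°. Where N4 of molecule A passes C12, the nearest approach is H8···H12 at 1.72 Å. Where C7 of molecule A passes C6, H7···H9 closes to 1.70 Å in the transition structure.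

B: And the neighbouring bond?

A: C8-N4 of molecule A turns as well on the way. The torsion angle C1-C8-N4-N2 of molecule A measures -102° at the saddle. The angle C13-C11-C6 of molecule A moves from 120° through 123° at the saddle to 120°.

B: Now molecule B. Of the four atoms beside the axis of molecule B, C17 bears a branched alkyl carbon, C14 bears a hydrogen, C21 belongs to a fused ring and C15 bears a hydrogen. At the transition state C17 of molecule B faces C15 and C14 faces C21. The angle between the two ring planes of molecule B is about 65° before the turn, 3° at the saddle point and about 65° after the turn. Where C17 of molecule B passes C15, the nearest approach is H18···H15 at 1.69 Å.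

A: The scale is gas-phase electronic energy, from the starting form.

B: The first turn costs a 13.7 kcal/mol barrier for molecule A.

A: A single starting conformer stands behind each barrier.

B: The step of molecule A ends 1.5 kcal/mol above its start, and the calculation gives a return barrier of molecule A of 12.2 kcal/mol.

A: The potential approximates ωB97M-V in def2-TZVPD.

B: The pyridine compound takes a climb of 24.3 kcal/mol to the saddle point for molecule B. The end of molecule B lies 2.3 kcal/mol above the start.

A: From molecule A to molecule B the barrier goes up by 10.6 kcal/mol.

B: Away from the axis, one drawing carries the oxygen ring and the carbonyl ring, the other the ester, the cyano group and the dihydropyridine ring.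

A: These molecules differ in more than the groups next to the axis.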